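Same start for both paths, `C[Si](C)(C)C/C=[C:2]1/[CH2:6][C:3](=O)[O:5]1`, and what differs is which two ring bonds go. Reading the structure: the molecule holds a four-membered ring with one oxygen in it. Going round, C2 carries the outer double bond, C6 is a methylene, C3 is the carbonyl carbon, and O5 is bonded to both C3 and C2. The outer carbon of that double bond carries a methylene group, and that methylene bears the silicon with its three methyl groups. Everything on the silicon side of C2 rides along unchanged on both paths.

One way is the loss of a ketene: `C[Si](C)(C)C/C=[C:2]1/[CH2:6][C:3](=O)[O:5]1>>C[Si](C)(C)CC=[C:2]=[O:5].O=[C:3]=[CH2:6]`. C6-C2 breaks and C3-O5 breaks, while C6-C3 rises to a double bond and O5-C2 rises to a double bond. The fragments are a ketene carrying the silicon side chain, `C[Si](C)(C)CC=C=O`, and ketene itself, `C=C=O`.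

The other way is the loss of carbon dioxide: `C[Si](C)(C)C/C=[C:2]1/[CH2:6][C:3](=O)[O:5]1>>C[Si](C)(C)CC=[C:2]=[CH2:6].O=[C:3]=[O:5]`. Here C6-C3 breaks and O5-C2 breaks, while C6-C2 rises to a double bond and C3-O5 rises to a double bond. The fragments are `[CH2:6]=[C:2]=CC[Si](C)(C)C`, where C2 carries two double bonds, and `O=C=O`.

Each path cuts one pair of opposite ring bonds, and the pair that one path breaks is the pair that the other path keeps. The carbonyl oxygen stays on C3 throughout. O5 is the atom that changes partner: it leaves with C2 in the ketene case and with C3 in the carbon dioxide case. C6 goes the opposite way.

Open questions. How high does each transition state stand? At each one, which of the two breaking bonds has come further? Where along its own path does each transition state sit? And how do the two product sides compare?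

A note on the yardstick for how far a bond has come: by bond order is meant the Wiberg bond order in the IAO basis, at B3LYP-D3(BJ)/def2-SVP.

Ketene path to begin with. The optimised structure has 1.60 Å for C6-C2 and 2.41 Å for C3-O5 at the transition state of the loss of a ketene path. In terms of bond order, C6-C2 has made 22% of its change in bond order, and C3-O5 has made 84% of its change in bond order.

Now the same look at the carbon dioxide path, with the other pair of ring bonds. Its saddle point has 1.77 Å for C6-C3 and 2.18 Å for O5-C2 at the transition state of the loss of carbon dioxide path. C6-C3 has made 39% of its change in bond order, and O5-C2 has made 81% of its change in bond order.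

Next, the heights of the two saddle points. The level is ωB97M-V/def2-TZVP//B3LYP-D3(BJ)/def2-SVP in the gas phase and the energies are given in electronic energy, unless something else is named; a barrier is counted from the reactant at its lowest located minimum. Setting the two paths side by side, from the loss of carbon dioxide path to the loss of a ketene path the barrier in electronic energy above the reactant at its lowest located minimum at ωB97M-V/def2-TZVP//B3LYP-D3(BJ)/def2-SVP in the gas phase goes up by 3.9 kcal/mol, from 47.5 kcal/mol to 51.4 kcal/mol. The loss of carbon dioxide path is favoured over the loss of a ketene path, of the paths computed.

Then what sets the two transition states apart, one question at a time. Which breaking bond has come further on each path? At the transition state of the loss of a ketene path, C3-O5 is further along than C6-C2, and at the transition state of the loss of carbon dioxide path, O5-C2 is further along than C6-C3. Back on the drawing, C3-O5 and O5-C2 are the two ring bonds at O5.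

Where does each transition state sit along its own path? The transition state of the loss of a ketene path is central, while the transition state of the loss of carbon dioxide path is late.

What about the product sides? One side holds the two ketenes, the other the silicon-bearing fragment with its two double bonds at C2 plus carbon dioxide. The reaction energy in electronic energy between the separate, relaxed molecules of the two sides at ωB97M-V/def2-TZVP//B3LYP-D3(BJ)/def2-SVP in the gas phase on the loss of carbon dioxide path, 2.5 kcal/mol, is lower than that on the loss of a ketene path, 30.7 kcal/mol.

And at the level that produced the geometries? The barrier in electronic energy above the reactant at its lowest located minimum at B3LYP-D3(BJ)/def2-SVP in the gas phase on the loss of a ketene path, 48.8 kcal/mol, is higher than that on the loss of carbon dioxide path, 43.4 kcal/mol.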